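`C[CH:8]=[O:6].C/N=[CH:2]/[OH:5]`

The carbonyl carbon C8 of the aldehyde `C[CH:8]=[O:6]` bears a methyl group and a hydrogen, and its oxygen O6 is joined to it by a double bond. In the imidic acid `C/N=[CH:2]/[OH:5]`, a methyl group sits on the nitrogen that is double-bonded to C2, and C2 also bears the hydrogen H2 and the hydroxyl oxygen O5, which carries the hydrogen H5. The reaction as drawn is `C[CH:8]=[O:6].C/N=[CH:2]/[OH:5]>>CN=[C:2]=[O:5].C[CH2:8][OH:6]`. In this step a carbon-hydrogen bond forms, a hydrogen-oxygen bond forms, a carbon-hydrogen bond breaks, a hydrogen-oxygen bond breaks, a carbon-oxygen single bond becomes a double bond and a carbon-oxygen double bond becomes a single bond; the steps of its class, steps that start from two molecules, taken from a public data set and computed anew, all share this pattern of bonds between the same elements. The sorting looks at the changing bonds and at which of them share an atom, at nothing beyond in the molecules; the members hold up to 9 non-hydrogen atoms. The imidic acid gives up both named hydrogens, and the aldehyde takes them up. At C2 the bond H2-C2 breaks, and at the carbonyl carbon C8-H2 forms. At O5 the bond H5-O5 breaks, and at the carbonyl oxygen O6-H5 forms. C2-O5 rises to a double bond, and C8-O6 drops to a single bond. At the saddle point the reacting atoms C2, H2, C8, O6, H5 and O5 form a ring of six atoms. In the product `CN=[C:2]=[O:5]`, methyl isocyanate, C2 now bears two double bonds, to the nitrogen and to O5. In the product `C[CH2:8][OH:6]`, ethanol, C8 now bears the former H2 and O6 bears the former H5. Both barriers are electronic energies in the gas phase, counted from the separated molecules, on geometries from B3LYP-D3(BJ)/def2-SVP. 27.4 kcal/mol at B3LYP/def2-SVP, 23.3 kcal/mol at B3LYP-D3(BJ)/def2-SVP: this step's barrier moves by -4.1 kcal/mol between the two. Among the 30 steps of its class computed alike the median move is -4.2 kcal/mol; between -5.1 kcal/mol and -3.3 kcal/mol lie eight of ten: this step lies inside that span. Add the class's median to a barrier at B3LYP/def2-SVP: in eight of ten or more of these steps the sum lay within 0.9 kcal/mol of the barrier at B3LYP-D3(BJ)/def2-SVP; on a next step of the class allow for as much. Left as it stands, this step's 27.4 kcal/mol at B3LYP/def2-SVP lies 4.1 kcal/mol from its barrier at B3LYP-D3(BJ)/def2-SVP; with the median added the sum reads 23.2 kcal/mol and misses by 0.1 kcal/mol: within the allowance. This step belongs to the 30 steps counted.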